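Look with me at what sits on the reacting atoms in this reaction: `c1ccc([C:1](=[CH2:6])/[CH:9]=[CH:3]\[CH3:2])nc1>>c1ccc(/[C:1]([CH3:6])=[CH:9]/[CH:3]=[CH2:2])nc1`. What does C1 carry? It carries a ring of five carbons and one nitrogen, joined through the ring carbon next to the nitrogen, and it has two carbon neighbours besides. One is C6, a methylene end tied to C1 by a double bond. The other is C9, which bears one hydrogen and is double-bonded to C3. And what hangs on C3? A methyl group, whose carbon is C2. You will see C1 and C2 drawn on the same side of the double bond between C3 and C9. So the left-hand structure is an open chain of five carbons, running C2, C3, C9, C1, C6, with a methyl group at one end, a methylene end at the other, and the nitrogen-bearing ring as a branch on C1.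

Now read the right-hand structure. Where is the methyl group? It stands on C1, and its carbon is C6. C2 has become the methylene end, double-bonded to C3, and C1 is double-bonded to C9. Across that double bond, the nitrogen-bearing ring stands opposite C3. And what has become of H2? It starts on C2 and ends on C6, so one hydrogen passes from one end of the chain to the other, and the two double bonds of the chain change places with it. How high is the barrier to this hydrogen shift?

Each number in a solvent rests on single points at the gas-phase geometries, in electronic energy at B3LYP-D3(BJ)/def2-SVP, and is set against the gas phase; the barrier is counted from the minimum at the reactant end of the path; up to 0.5 kcal/mol counts as about the same. The calculation arrives at a barrier of 32.9 kcal/mol in the gas phase for this hydrogen shift. The conductor-like model lowers the barrier by 0.3 kcal/mol in acetonitrile and lowers it by 0.1 kcal/mol in toluene: both count as about the same as in the gas phase. SMD lowers the barrier by 0.5 kcal/mol in acetonitrile and lowers it by 0.2 kcal/mol in toluene: both count as about the same as in the gas phase. Which of the two continuum models is used, the conductor-like one or SMD, moves the barrier by no more than 0.5 kcal/mol for either solvent. By charge is meant the IAO charge. The named atoms are the chain carbons C1, C2, C3, C6 and C9 and the hydrogen H2, and the bonds that change at them are H2-C6, which forms, H2-C2, which breaks, C2-C3 and C9-C1, each of which rises to a double bond, and C3-C9 and C1-C6, each of which drops to a single bond. The named atoms bear about as much charge, whatever its sign, at the transition state as at the reactant end of the path. In every 100 steps computed alike whose named atoms bear about as much charge, signs aside, at the transition state, acetonitrile in the conductor-like model lowers the barrier in 51, raises it in 16 and leaves it about the same in 33: this step belongs to the 33 with about the same barrier; in SMD acetonitrile leaves this step's barrier about the same.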